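I start at the reactant end, with every bond still as drawn: `[CH:8]#[N+:6][CH2-:4].CC[C:2](C(F)F)=[O:7]>>CC[C@:2]1(C(F)F)[CH:8]=[N:6][CH2:4][O:7]1`. As drawn, from left to right, this step is a 1,3-dipolar cycloaddition of a nitrile ylide to a carbonyl group.

The molecule on the left is a chain of three heavy atoms. C8 carries one hydrogen and is triple-bonded to N6, N6 bears the positive charge, and C4 is a methylene end that bears the negative charge. The molecule on the right is a ketone. Its carbonyl carbon C2 holds an ethyl group and a difluoromethyl group, and O7 is the carbonyl oxygen.

Set the two sides of the arrow next to each other and the bookkeeping is plain. Two bonds form, C8-C2 and C4-O7. C2-O7 drops to a single bond. The drawn product is a five-membered ring. Going round it one meets C2, C8, N6, C4 and O7. The two formal charges of the left-hand molecule are gone in the product, and the triple bond has become a carbon-nitrogen double bond inside the ring. C2 now carries O7, C8, the ethyl group and the difluoromethyl group, and the product is drawn with one defined configuration there.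

Anyone planning to make this ring wants three things from the calculation: how high the climb is, where the transition state sits, and in what order the two new bonds come.

In what follows, energies are given in electronic energy at B3LYP-D3(BJ)/def2-SVP in the gas phase, unless something else is named, and a barrier is counted from the complex of the two partners. In the same way, by bond order is meant the Wiberg bond order in the IAO basis, by charge the IAO charge.

Now look at the pairs C8 with C2 and C4 with O7: 2% into the stretch of the path in which the bonds change, the electronic energy at B3LYP-D3(BJ)/def2-SVP in the gas phase stands at 1.3 kcal/mol above the complex of the two partners; C8-C2 is 2.50 Å long (bond order 0.12), C4-O7 is 2.75 Å long (0.04).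

Where on the path does the transition state lie? The transition state comes at 34% of the stretch of the path in which the bonds change. Along the path the bonds change in one stage.

How high is the climb to that point? The calculation gives a barrier of 3.6 kcal/mol in electronic energy above the complex of the two partners at B3LYP-D3(BJ)/def2-SVP in the gas phase. Beside it stands a barrier of 4.1 kcal/mol in electronic energy above the complex of the two partners at ωB97M-V/def2-TZVP//B3LYP-D3(BJ)/def2-SVP in the gas phase.

Which of the two new bonds has come further at that point? At the transition state, C8-C2 is further along than C4-O7.

Look again at C8-C2 and C4-O7: 75% into the stretch of the path in which the bonds change, the electronic energy at B3LYP-D3(BJ)/def2-SVP in the gas phase stands at 18.0 kcal/mol below the complex of the two partners; C8-C2 is 1.60 Å long (bond order 0.89), C4-O7 is 1.99 Å long (0.62). At 75% of that stretch the path is not yet at its end: the energy there lies 31.6 kcal/mol above the minimum at the product end of the path. The step as a whole has a reaction energy in electronic energy between the minima at the two ends of the path at B3LYP-D3(BJ)/def2-SVP in the gas phase that comes to -49.6 kcal/mol.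

Do the two new bonds change together or one after the other? Along the path C4-O7 lags behind C8-C2. C8-C2 reaches half of its change at 44% of the stretch of the path in which the bonds change, and C4-O7 reaches half of its change at 63% of that stretch. For steps of this kind the more reliable ωB97M-V/def2-TZVP puts the reaction energy about 7 kcal/mol lower than B3LYP-D3(BJ)/def2-SVP does, which would make it about -57 kcal/mol for this step.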